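`CO[C:5]1=[CH:2][C@@H:1]2[C:9](=O)[O:7][C@H:4]1[C:3](OC)=[C:11]2C>>CO[c:5]1[cH:2][cH:1][c:11](C)[c:3](OC)[cH:4]1.O=[C:9]=[O:7]`

`CO[C:5]1=[CH:2][C@@H:1]2[C:9](=O)[O:7][C@H:4]1[C:3](SC)=[C:11]2C>>CO[c:5]1[cH:2][cH:1][c:11](C)[c:3](SC)[cH:4]1.O=[C:9]=[O:7]`

Taken from left to right as drawn, the one reaction is a retro-Diels-Alder loss of carbon dioxide from the bicyclic adduct of a 2-pyrone and an alkyne and so is the other.

The single change: the methoxy member carries a methoxy group on C3 where the methylthio member carries a methylthio group. The left-hand side of each reaction is one bicyclic molecule. Its bridgeheads C1 and C4 are joined by three bridges: C2 and C5 with the double bond C2-C5, C11 and C3 with the double bond C11-C3, and the lactone link of C9 and O7. The right-hand side of each is two molecules: a benzene ring built from C1, C2, C5, C4, C3 and C11, and carbon dioxide holding C9 and O7. Two bonds are gone, C1-C9 and C4-O7. C1-C2, C1-C11, C5-C4 and C4-C3, single on the left, gain double-bond character in the benzene ring. C2-C5 and C11-C3, drawn double on the left, become bonds of that ring. O7-C9 rises to a double bond. The changed group sits on C3 on both sides. On the left, C3 is an end of C11-C3 and of C4-C3, and its neighbour C4 is an end of C4-O7. C1, an end of C1-C9, is reached from C3 through C11. On the right, C3 is a ring carbon between C4 and C11.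

Either member's reaction energy is a difference between the separate, relaxed molecules of the two sides: right-hand side less left-hand side; structures are not part of the comparison: reactants and products are the gas-phase ones in both media; lower means further towards the negative; at 1.0 kcal/mol or less apart, two reaction energies are too close to call; the four reaction energies are electronic energies, computed at B3LYP-D3(BJ)/def2-SVP.

The methoxy member's reaction energy in the gas phase amounts to -48.5 kcal/mol, the methylthio member's to -42.7 kcal/mol: a difference of 5.8 kcal/mol, and the methoxy member lies lower.

In a conductor-like polarizable continuum model of toluene the methoxy member shows a reaction energy of -46.8 kcal/mol, the methylthio member one of -41.5 kcal/mol; the difference comes to 5.3 kcal/mol, and the lower value belongs to the methoxy member.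

The methylthio member's reaction energy less the methoxy member's equals the energy of an exchange on paper, in which the methylthio member's reaction runs forwards and the methoxy member's backwards.

Between the gas phase and the conductor-like model of toluene the shifts in reaction energy are +1.7 kcal/mol for the methoxy member, +1.2 kcal/mol for the methylthio member: the difference goes from +5.8 kcal/mol to +5.3 kcal/mol, a change of 0.5 kcal/mol.

The count for this class covers 326 pairs built from 245 reactions: the median shift of a reaction energy is 1.6 kcal/mol in size, the median change of a difference 0.1 kcal/mol; eight in ten differences change by 0.3 kcal/mol or less; ranking is possible in the gas phase for 247 pairs: in the conductor-like model of toluene the ranking comes out the same in 239, opposite in none, too close to call in 8; that count includes this pair.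

For one more pair from the class, take the difference as it stands in the gas phase and use that value in the conductor-like model of toluene: eight pairs out of ten stay within 0.3 kcal/mol; in 239 of the 247 ranked pairs the lower member stays the same; for a single reaction energy the median shift is 1.6 kcal/mol, two times the difference's 0.1 kcal/mol or more; agreement between the two settings is counted; the accuracy of the continuum model is a separate matter.

Carried over unchanged, this pair's difference would be off by 0.5 kcal/mol, outside the 0.3 kcal/mol allowed; the methoxy member stays the lower member, in the gas phase and in the conductor-like model of toluene.

How often such an estimate holds was counted on some computed cases of the class; for further cases it may hold less often.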